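`c1cc(N2[CH2:5][CH:6]=[CH:8][CH2:4]2)ccn1`

Two carbon-hydrogen bonds have to break, H5-C5 and C4-H4, and one new bond has to form between the two hydrogens, H5-H4. Let us put the reaction on the board: `c1cc(N2[CH2:5][CH:6]=[CH:8][CH2:4]2)ccn1>>c1cc(-n2[cH:5][cH:6][cH:8][cH:4]2)ccn1.[H][H]`. The step drawn here, read from left to right, is a loss of dihydrogen from a five-membered ring (a 1,4-elimination across the ring).

We read the left side slowly. There is a five-membered ring of four carbons and one nitrogen. C4 and C5 are the two ring carbons bonded to that nitrogen, and C6 and C8 carry the ring's double bond. The ring nitrogen also carries a pyridine ring, and we find that ring drawn the same on both sides of the arrow. Now we count hydrogens on the five-membered ring. C5 and C4 hold two each on the left, C6 and C8 hold one each, and on the right each of the four ring carbons holds one. H5 comes from C5, H4 comes from C4, and on the right the two stand bonded to each other as a separate molecule of dihydrogen. Inside the ring, C5-C6 and C8-C4 gain double-bond character, and C6-C8 drops to a single bond.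

Now we walk along the path, and we need two conventions on the board. The level is B3LYP-D3(BJ)/def2-SVP in the gas phase and the energies are given in electronic energy, unless something else is named; a barrier is counted from the minimum at the reactant end of the path. Also, the bond orders are of Wiberg's kind, in the IAO basis.

We watch H5-H4, H5-C5 and C4-H4: at 4% of the stretch of the path in which the bonds change the electronic energy at B3LYP-D3(BJ)/def2-SVP in the gas phase is 30.6 kcal/mol above the minimum at the reactant end of the path, with H5-H4 at 1.65 Å (bond order 0.05), H5-C5 at 1.19 Å (0.85), C4-H4 at 1.19 Å (0.86).

Where does the transition state lie? The transition state comes at 36% of the stretch of the path in which the bonds change. We keep our eyes on H5-H4, H5-C5 and C4-H4 there: at 36% of the stretch of the path in which the bonds change the electronic energy at B3LYP-D3(BJ)/def2-SVP in the gas phase is 56.4 kcal/mol above the minimum at the reactant end of the path, with H5-H4 at 1.10 Å (bond order 0.40), H5-C5 at 1.50 Å (0.48), C4-H4 at 1.50 Å (0.48).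

How high is the barrier? The calculation gives a 56.4 kcal/mol barrier in electronic energy above the minimum at the reactant end of the path at B3LYP-D3(BJ)/def2-SVP in the gas phase. Right beside it stands a 57.9 kcal/mol barrier in electronic energy above the minimum at the reactant end of the path at ωB97M-V/def2-TZVP//B3LYP-D3(BJ)/def2-SVP in the gas phase.

How far have the three bonds come by the transition state? The three forming and breaking bonds have made 45% of their change in bond order at the transition state, on average: by that measure (under 40% early, over 60% late) it is central; where it lies on the way, in per cent of the stretch, is another measure.

And at that transition state, which of H5-C5 and C4-H4 has come further? At the transition state, H5-C5 and C4-H4 are about equally far along.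

Do the bonds change together or one after the other? Along the path H5-C5 and C4-H4 change together, and along the path H5-C5 and H5-H4 change together. The path has a single stage.

The point at 36% of the stretch of the path in which the bonds change is not the path's end: its energy stands 44.4 kcal/mol above the minimum at the product end of the path. The step as drawn has a reaction energy of 12.0 kcal/mol in electronic energy between the minima at the two ends of the path at B3LYP-D3(BJ)/def2-SVP in the gas phase.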